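`C/[N:7]=[N+:4](\C)[N-:3]c1cccc(F)c1.FC(F)(F)[C:1]#[CH:9]`

Student: When this azimine and this alkyne become one molecule, which bonds change, and what does the step come to in energy?

Tutor: The ring in which the bonds change is made of N7, N4, N3, C9 and C1, and the reaction as drawn is `C/[N:7]=[N+:4](\C)[N-:3]c1cccc(F)c1.FC(F)(F)[C:1]#[CH:9]>>C[N:7]1[N:4](C)[N:3](c2cccc(F)c2)[CH:9]=[C:1]1C(F)(F)F`. The step drawn here, read from left to right, is a 1,3-dipolar cycloaddition of an azimine to an alkyne.

Take the left side, where two separate molecules stand. The azimine `C/[N:7]=[N+:4](\C)[N-:3]c1cccc(F)c1` is a chain of three nitrogens, N7, N4 and N3, with a double bond between N7 and N4. N4 carries a formal plus charge and N3 a formal minus charge. One methyl group sits on N7 and another on N4, and N3 bears a phenyl ring with a fluorine in the meta position. The alkyne `[CH:9]#[C:1]C(F)(F)F` is a terminal one: C1 bears the trifluoromethyl group, C9 bears a hydrogen, and the triple bond runs between them.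

The right side is a single molecule, `C[N:7]1[C:1](C(F)(F)F)=[CH:9][N:3](c2cccc(F)c2)[N:4]1C`, a five-membered ring with no formal charge on any atom as drawn. Two bonds are new there. N7-C1 forms, joining the methyl-bearing end of the chain to the carbon with the trifluoromethyl group. N3-C9 forms, joining the aryl-bearing end of the chain to the carbon with the hydrogen. No bond breaks as drawn. N7-N4 drops to a single bond, and C1-C9 is triple on the left and double on the right.

Each reaction energy is the difference between the separate, relaxed molecules of the two sides: what the product side has, less what the reactant side has; the level is B3LYP-D3(BJ)/def2-SVP in the gas phase, for geometries and harmonic frequencies too; in this class two molecules become one. For this step the calculation gives a reaction energy of -63.8 kcal/mol in electronic energy and of -60.0 kcal/mol with zero-point energy: its correction is +3.8 kcal/mol. The correction is a change in zero-point energy, the energy that every vibration keeps even at absolute zero: one molecule made from two has more vibrations than the two had together. Leaving the class aside and counting all 22,029 computed steps in which two molecules become one, none larger than 28 non-hydrogen atoms, the corrections have their median at +4.5 kcal/mol; +3.4 kcal/mol to +5.6 kcal/mol holds four in five; without a class to go by, the estimate is the electronic reaction energy plus 4.5 kcal/mol, give or take 1.1 kcal/mol. That margin comes from the classes counted, most of them cycloadditions, and holds less often outside them. For the 413 steps counted in this class alone the correction has a median of +4.1 kcal/mol and spans +3.6 kcal/mol to +4.5 kcal/mol in four cases of five; this step's own correction lies inside that range. On a further step of the class the estimate of the reaction energy with zero-point energy is its electronic reaction energy plus 4.1 kcal/mol, give or take 0.5 kcal/mol (how far that range reaches from its median); what the margin covers is the correction's spread, not the error of a reaction energy. For this step the coarser estimate is -59.3 kcal/mol, the computed value -60.0 kcal/mol: 0.7 kcal/mol away, inside the coarser rule's margin of 1.1 kcal/mol. By the class's median, -63.8 kcal/mol plus 4.1 kcal/mol, the estimate for this step is -59.7 kcal/mol: a gap of 0.3 kcal/mol to the computed -60.0 kcal/mol, inside the class's margin of 0.5 kcal/mol; the nearer estimate is the class's.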